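I start with what is drawn. The cyano member reads `C[CH:6](C)[S:2][S@@:3](C#N)=[O:5]>>C[C:6](C)=[S:2].N#C[S:3][OH:5]`. S3 carries O5, S2 and the cyano group. S2 sits on C6, and C6 bears two methyl groups and H6. The partner is `C[CH:6](C)[S:2][S@@:3](=[O:5])C(F)(F)F`, the same frame with a trifluoromethyl group on S3. That is the one change. It stands directly on S3, an atom that loses a bond.

I commit to the bond changes from the drawing. H6-O5 forms. H6-C6 breaks. S2-S3 breaks. C6-S2 rises to a double bond, and S3-O5 drops to a single bond. The ring at the transition state holds five atoms: H6, O5, S3, S2 and C6.

What might the change on S3 do? The forecaster reasoned that both groups would lower the basicity of O5 to a similar extent. It reasoned that this term would roughly cancel. The forecaster expected S3 to take on negative charge as S2-S3 stretched. It argued that a trifluoromethyl group would stabilise this charge by induction alone. It argued that a cyano group would do so by induction and by conjugation with its pi system. The forecaster concluded that the cyano member would have the lower barrier. It guessed a figure for the gap as well.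

Here the level is ωB97M-V/def2-TZVP//B3LYP-D3(BJ)/def2-SVP in the gas phase, energies are told in electronic energy and a barrier is measured from the reactant at its lowest located minimum, save where something else is named. On the direction: the blind forecast that the cyano member would have the lower barrier holds: the barrier in electronic energy above the reactant at its lowest located minimum at ωB97M-V/def2-TZVP//B3LYP-D3(BJ)/def2-SVP in the gas phase for the cyano member, 27.8 kcal/mol, is lower than that for the trifluoromethyl member, 28.9 kcal/mol. The blind forecast of 2.0 kcal/mol for the gap by which the cyano member would lie below the other, both barriers taken in electronic energy above the reactant at its lowest located minimum at ωB97M-V/def2-TZVP//B3LYP-D3(BJ)/def2-SVP in the gas phase, came out 0.9 kcal/mol too large, which counts as a hit. I fix the effect of the change on S3: the barrier in electronic energy above the reactant at its lowest located minimum at ωB97M-V/def2-TZVP//B3LYP-D3(BJ)/def2-SVP in the gas phase of the cyano member lies 1.1 kcal/mol below that of the trifluoromethyl member.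

Now I look at each transition state. By bond order is meant the Wiberg bond order in the IAO basis, at B3LYP-D3(BJ)/def2-SVP. The group sits on S3. The bond to ask about is S2-S3. The two members are about the same in the S2-S3 distance, the share of its change in bond order that H6-C6 has made and the share of its change in bond order that S2-S3 has made, all at the transition state.

I move to the hydrogen. O5 sits on S3 and takes up H6. H6-O5 at the transition state of the cyano member, 1.31 Å, is longer than that bond at the transition state of the trifluoromethyl member, 1.27 Å. The bond that H6 leaves is my next stop: H6-C6 at the transition state of the trifluoromethyl member, 1.33 Å, is longer than that bond at the transition state of the cyano member, 1.29 Å. In bond order, H6-O5 stands at 49% of its change in bond order at the transition state of the cyano member, and H6-O5 stands at 54% of its change in bond order at the transition state of the trifluoromethyl member.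

How evenly do the bonds change in each member? At the transition state of the cyano member, H6-O5 and H6-C6 are about equally far along, and at the transition state of the cyano member, S2-S3 and H6-O5 are about equally far along. At the transition state of the trifluoromethyl member, H6-O5, H6-C6 and S2-S3 are about equally far along. I place the saddle point on the path: the transition state is central in both members.

Where does the step end? The reaction energy in electronic energy between the separate, relaxed molecules of the two sides at ωB97M-V/def2-TZVP//B3LYP-D3(BJ)/def2-SVP in the gas phase for the cyano member, 7.6 kcal/mol, is lower than that for the trifluoromethyl member, 11.3 kcal/mol.

One last pair of barriers remains: the barrier in electronic energy above the reactant at its lowest located minimum at B3LYP-D3(BJ)/def2-SVP in the gas phase for the trifluoromethyl member, 16.4 kcal/mol, is higher than that for the cyano member, 14.6 kcal/mol.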